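`CCO[CH2:7][C:3](=O)[CH:6]=[N+:5]=[N-:8]`

Which of C7-C6, C7-C3 and C6-N5 has to be made, and which broken, in `CCO[CH2:7][C:3](=O)[CH:6]=[N+:5]=[N-:8]>>CCO[CH2:7][CH:6]=[C:3]=O.[N:5]#[N:8]`?

The step drawn here, read from left to right, is a Wolff rearrangement.

C7-C6 is the one bond that forms; C7-C3 and C6-N5 are the two that break. In the reactant C7 and C6 share no bond: each of them is bonded to C3, and C3 stands between them.

What is the reactant? `CCO[CH2:7][C:3](=O)[CH:6]=[N+:5]=[N-:8]` is an open chain. An ethyl group sits on an ether oxygen, and that oxygen is bonded to C7, a methylene carbon with two hydrogens. C7 is bonded to C3, the carbonyl carbon, which holds its oxygen by a double bond and has C6 as its third neighbour. C6 carries one hydrogen and the diazo group: C6 is double-bonded to N5, and N5 is double-bonded to N8. N5 bears a formal positive charge and N8 a formal negative charge, and the molecule as a whole is neutral.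

What sits at the reacting atoms beyond the bonds that change? C7 keeps its two hydrogens and the ether oxygen. C6 keeps its hydrogen, and C3 keeps its oxygen. No bond to hydrogen or to either oxygen is made or broken.

What is new in the products? In `CCO[CH2:7][CH:6]=[C:3]=O`, a ketene, C7 is bonded to C6, and C3-C6 rises to a double bond. C3 now bears two double bonds, one to C6 and one to its oxygen, and has no bond to C7. The second product is `[N:5]#[N:8]`, a separate molecule with N5-N8 drawn as a triple bond and no formal charge on either nitrogen.

Counted from the reactant at its lowest located minimum; in this class one molecule passes through the saddle point; all at B3LYP-D3(BJ)/def2-SVP, geometries and harmonic frequencies too, as an ideal gas at 298.15 K and 1 atm. The Gibbs free energy of activation is the electronic barrier plus the changes in zero-point energy and thermal enthalpy, plus the entropy term, which is minus the temperature times the change in entropy. In electronic energy 45.1 kcal/mol, in free energy 41.5 kcal/mol: this reaction's correction comes to -3.6 kcal/mol. By itself the entropy term is -0.9 kcal/mol: on one molecule's way to the saddle point, translation and nearly all rotation stay as they were. 104 reactions counted for the class: a median correction of -4.9 kcal/mol, four in five between -5.6 kcal/mol and -3.6 kcal/mol; here it lies at the upper end of that range. Among these reactions a correction of -4.9 kcal/mol brought the electronic barrier to the one in free energy, within a margin of 1.3 kcal/mol, in at least four cases in five. 45.1 kcal/mol less 4.9 kcal/mol leaves 40.2 kcal/mol; computed: 41.5 kcal/mol; the gap, 1.3 kcal/mol, lies inside the margin.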